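Bonds to make and break, labels as in `C/[CH:4]=[CH:8]/[CH:3]=[CH:6]\[C:9](C1OCCO1)=[C:5]=O>>C[C@@H:4]1[CH:8]=[CH:3][CH:6]=[C:9](C2OCCO2)[C:5]1=O`.

As drawn, from left to right, this step is a six-electron ring closure of a dienylketene to a cyclohexa-2,4-dienone.

On the left stands one open-chain molecule, a ketene with a diene attached at C9. C5 is the ketene carbon, and C5-C9 is its double bond to the chain. From C9 the chain reaches C4 through C6, C3 and C8, with double bonds drawn at C6-C3 and C8-C4. On the right stands one molecule as well, a six-membered carbon ring bearing a ketone. The new bond is C5-C4, and it closes that ring. On the drawing no bond is lost outright: the remaining changes are changes of order. C5-C9 drops to a single bond, and so do C6-C3 and C8-C4. C9-C6 rises to a double bond, and C3-C8 rises to a double bond. C5 is now the ketone carbon, with C5-C4 and C5-C9 as its two ring bonds. The methyl group sits on C4, and C4 is the stereocentre of the product, drawn in one configuration; the left side has no stereocentre. The dioxolane ring sits on C9, the carbon next to the ketone carbon on the right.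

In this class one molecule becomes another; everything here is at B3LYP-D3(BJ)/def2-SVP in the gas phase, the geometries and harmonic frequencies too; for both reaction energies the reactant side's energy is taken off the product side's: a difference between the reactant and the product, each at its lowest located minimum; free energies are for ideal gases at 298.15 K, each species at 1 atm. The electronic reaction energy of this step, -24.3 kcal/mol, becomes -20.3 kcal/mol in free energy: the correction amounts to +4.0 kcal/mol. The correction splits into +1.0 kcal/mol from zero-point energy and thermal enthalpy and +3.0 kcal/mol from the entropy term. Over 14,077 computed steps of every class in which one molecule becomes another (up to 26 non-hydrogen atoms), the median correction is 0.0 kcal/mol, four in five from -1.7 kcal/mol to +2.8 kcal/mol; without a class to go by, the estimate is the electronic reaction energy itself, give or take 2.8 kcal/mol. Counting this class alone, 127 steps give a median correction of +3.4 kcal/mol, four in five between +2.6 kcal/mol and +4.3 kcal/mol; this step lies inside that range. To estimate the reaction energy in free energy of a further step of this class, add 3.4 kcal/mol to its electronic reaction energy and allow 0.9 kcal/mol, that range's farthest reach from its median; both margins are on the correction between the two kinds of energy, neither on the level's own error. Worked on this step, the rule by the count of molecules keeps -24.3 kcal/mol; computed: -20.3 kcal/mol; 4.0 kcal/mol apart, outside the count's margin of 2.8 kcal/mol. Worked with the class's median, -24.3 kcal/mol plus 3.4 kcal/mol comes to -20.9 kcal/mol, 0.6 kcal/mol from the computed -20.3 kcal/mol, inside the class's margin of 0.9 kcal/mol; the nearer estimate is the class's.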